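`C[C:7]1=[C:9](Br)[C@@:8]2(C(F)(F)F)[C:3](=O)[O:1][C@@H:6]1[CH:4]=[CH:11]2>>O=[C:3]=[O:1].C[c:7]1[cH:6][cH:4][cH:11][c:8](C(F)(F)F)[c:9]1Br`

`C[C:7]1=[C:9](C(F)(F)F)[C@@:8]2(C(F)(F)F)[C:3](=O)[O:1][C@@H:6]1[CH:4]=[CH:11]2>>O=[C:3]=[O:1].C[c:7]1[cH:6][cH:4][cH:11][c:8](C(F)(F)F)[c:9]1C(F)(F)F`

The pair shown is made of two reactions of a single class: from left to right as drawn, a retro-Diels-Alder loss of carbon dioxide from the bicyclic adduct of a 2-pyrone and an alkyne each time.

The same skeleton stands on the left-hand side of the bromo member and of the trifluoromethyl member: one bicyclic molecule, in which a six-membered carbon ring of C6, C7, C9, C8, C11 and C4 is bridged between C8 and C6 by two atoms, the carbonyl carbon C3 and the oxygen O1. The double bonds of that ring are C9-C7 and C11-C4. The right-hand side of each member holds two molecules: carbon dioxide, made of C3, O1 and the carbonyl oxygen, and a substituted benzene ring made of the six ring carbons. Two bonds break, C8-C3 and C6-O1. C3-O1 rises to a double bond. C8-C11, C8-C9, C4-C6 and C6-C7 gain double-bond character in the benzene ring, and C11-C4 and C9-C7 stand there as bonds of that same ring. The one group changed is the one on C9: a bromine atom in the bromo member, a trifluoromethyl group in the trifluoromethyl member. On the left-hand side C9 is bonded to C8, so the group sits next to an atom whose bond to C3 breaks, and C7 stands between C9 and C6. On the right-hand side the group stands on the benzene ring, on the carbon between C8 and C7, and again next to C8.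

A reaction energy is, for both members, the difference between the separate, relaxed molecules of the two sides, left-hand side subtracted from right-hand side; lower means more negative or less positive, and a lower member is named only where the two differ by more than 1.0 kcal/mol; structures are not part of the comparison: reactants and products are the gas-phase ones in both media; the four reaction energies are electronic energies, computed at B3LYP-D3(BJ)/def2-SVP. In the gas phase, -48.2 kcal/mol is computed as the reaction energy of the bromo member, -46.6 kcal/mol as that of the trifluoromethyl member: the bromo member is lower in reaction energy by 1.6 kcal/mol. In a conductor-like polarizable continuum model of acetonitrile the reaction energy of the bromo member is -45.3 kcal/mol and that of the trifluoromethyl member -43.1 kcal/mol; the bromo member's reaction energy is the lower of the two, by 2.2 kcal/mol. The trifluoromethyl member's reaction energy less the bromo member's equals the energy of an exchange on paper, in which the trifluoromethyl member's reaction runs forwards and the bromo member's backwards. The bromo member's reaction energy shifts by +2.9 kcal/mol between the gas phase and the conductor-like model of acetonitrile; the trifluoromethyl member's shifts by +3.5 kcal/mol; that takes the difference from +1.6 kcal/mol to +2.2 kcal/mol: a change of 0.6 kcal/mol. For this class the count runs over 326 pairs, which draw on 245 reactions: one reaction energy shifts by 3.1 kcal/mol and a pair's difference by 0.3 kcal/mol (median sizes); in eight pairs out of ten the difference changes by 0.5 kcal/mol at most; ranking is possible in the gas phase for 247 pairs: in the conductor-like model of acetonitrile the ranking comes out the same in 234, opposite in none, too close to call in 13; that count includes this pair. On a further pair from this class, carry the difference in the gas phase over unchanged; eight times out of ten the difference in the conductor-like model of acetonitrile lies within 0.5 kcal/mol of that; of the 247 ranked pairs the ranking survives in 234; one reaction energy alone shifts by 3.1 kcal/mol in the median, at least double the 0.3 kcal/mol of a difference; the accuracy of the continuum model is not what these counts test. Carried over unchanged, this pair's difference would be off by 0.6 kcal/mol, outside the 0.5 kcal/mol allowed; the ranking is the same both times: the bromo member lies lower in the gas phase and in the conductor-like model of acetonitrile.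

How often such an estimate holds was counted on some computed cases of the class; for further cases it may hold less often.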